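A: First look at the structures: `O=C(c1c(C(F)(F)F)n(-c2ccc(cc2)-n2c(c([c:7]([Cl:5])cc2)Cl)=O)nc1)NCC.c1cc[n-:8]c1>>c1c[c:7](-[n:8]2cccc2)c(c(=O)n1-c1ccc(-n2ncc(c2C(F)(F)F)C(=O)NCC)cc1)Cl.[Cl-:5]`. The forecaster thought at once of a single event at C7, with any addition intermediate shallow or absent. The drawing shows an attack by an anionic nucleophile at a halogen-bearing aromatic carbon.

B: How good a target did the forecaster think C7 would be?

A: The forecaster judged C7 a good electrophilic site. The forecaster reasoned that negative charge pushed into the ring could reach the carbonyl oxygen. The neighbouring chlorine should add inductive withdrawal, and the aryl group on the ring nitrogen should help a little more. The forecaster argued that the ring nitrogen also donates into the carbonyl, which would weaken the acceptor.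

B: And what would the attacking anion bring?

A: The pyrrolide was expected to be a moderate nucleophile, with its charge spread over the ring. Chloride should be a good leaving group, and its departure should help pay for the new bond.

B: Would anything push the barrier up?

A: The forecaster thought the two partners would be well bound before reaction, with contacts that must be partly given up on reaching C7. That would raise the barrier, though it should stay well below what a neutral nucleophile would need.

B: What did the forecaster imagine at the transition state?

A: The forecaster pictured a ring carbon close to tetrahedral. C7-N8 should be substantially formed there, and C7-Cl5 should be only moderately stretched.

B: What stands behind the numbers we can set against this?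

A: The source of both energies and geometries is OrbMol v2 (a neural network potential). Throughout, the scale is gas-phase electronic energy, from the partners' complex.

B: How high is the step?

A: The calculation finds a 17.1 kcal/mol barrier. The blind guess of 12.0 kcal/mol for the barrier was 5.1 kcal/mol too low. Just one starting conformer and arrangement of the partners was followed.

B: And the balance between the two sides?

A: Next comes a reaction energy of -27.7 kcal/mol from start to end of the path, where the products lie together as one complex.

B: How far have the two bonds changed at the saddle point?

A: Wiberg bond orders and charges come from GFN2-xTB. The two changing bonds show a bond order of 0.34 for C7-N8 at the saddle and a bond order of 0.96 for C7-Cl5.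

B: What are the lengths of the new bond?

A: The optimised structures have C7-N8 of length 1.40 Å at the path's end and C7-N8 at 2.05 Å in the transition structure. The forecast of 1.85 Å for C7-N8 proved 0.20 Å too short.

B: And the bond to chlorine?

A: Here the structures have a C7-Cl5 length of 1.73 Å in the path's first minimum and C7-Cl5 at 1.75 Å in the transition state. The guess of 2.05 Å for C7-Cl5 came out 0.30 Å too long. The potential aims to copy ωB97M-V/def2-TZVPD. The energy of the saddle point was lowered by three tenths of a kcal/mol, to match DFT on like steps.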